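`C/[CH:1]=[CH:5]/[CH:4]=[CH2:2].CC(=O)/[CH:8]=[CH:3]/Cl`

What changes in this ring-forming reaction when I swap the group on C1 of the diene?

One position varies, C1 of the diene, and six groups are tried there: methyl, cyano, bromo, fluoro, chloro and trifluoromethyl. The other partner is `CC(=O)/[CH:8]=[CH:3]/Cl` throughout, with an acetyl group on C8 and a chlorine on C3. Let us write out the methyl case: `C/[CH:1]=[CH:5]/[CH:4]=[CH2:2].CC(=O)/[CH:8]=[CH:3]/Cl>>CC(=O)[C@H:8]1[CH2:2][CH:4]=[CH:5][C@@H:1](C)[C@@H:3]1Cl`. All six members share these bond changes. Two bonds form, C2-C8 and C1-C3, and the reacting atoms C1, C5, C4, C2, C8 and C3 make a ring of six atoms at the transition state. C8-C3 drops to a single bond, C2-C4 drops to a single bond, C5-C1 drops to a single bond and C4-C5 rises to a double bond.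

The group that varies sits on a reacting atom: C1 is one end of the diene, and it takes up a new bond to C3. In the product, the group stands on the ring carbon next to the one bearing chlorine. As drawn, the groups fall into two sets. Methyl, cyano and trifluoromethyl are joined to C1 through carbon, as in `[CH2:2]=[CH:4]/[CH:5]=[CH:1]/C#N` and `[CH2:2]=[CH:4]/[CH:5]=[CH:1]/C(F)(F)F`. Bromo, fluoro and chloro are joined to C1 through a halogen atom, as in `C=C/C=C/Br`.

Several things are open. How high is the barrier for each group? What is the length of a new bond at the transition state? How evenly do the two new bonds change?

Take the barriers now. Barriers are counted from the separated molecules; unless something else is named they are given in electronic energy, in the gas phase, at ωB97M-V/def2-TZVP//B3LYP-D3(BJ)/def2-SVP. Two of the groups joined through carbon make a pair: the barrier in electronic energy above the separated molecules at ωB97M-V/def2-TZVP//B3LYP-D3(BJ)/def2-SVP in the gas phase for the cyano member, 18.4 kcal/mol, is higher than that for the methyl member, 16.8 kcal/mol. Two of the halogens make the next pair: the barrier in electronic energy above the separated molecules at ωB97M-V/def2-TZVP//B3LYP-D3(BJ)/def2-SVP in the gas phase for the bromo member, 17.6 kcal/mol, and that for the fluoro member, 17.5 kcal/mol, are about the same. The remaining pair mixes the two sets: the barrier in electronic energy above the separated molecules at ωB97M-V/def2-TZVP//B3LYP-D3(BJ)/def2-SVP in the gas phase for the chloro member, 17.7 kcal/mol, and that for the trifluoromethyl member, 18.6 kcal/mol, are about the same. The spread comes out as a range of 1.8 kcal/mol between the lowest and the highest value of the barrier in electronic energy above the separated molecules at ωB97M-V/def2-TZVP//B3LYP-D3(BJ)/def2-SVP in the gas phase in the series.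

What goes with those barriers at the transition state? Look at one of the new bonds, C2-C8. In rising order of the length of C2-C8 at the transition state: the cyano member, 2.22 Å; the bromo member, 2.29 Å, and the chloro member, 2.29 Å, and the trifluoromethyl member, 2.30 Å, about the same; the fluoro member, 2.34 Å, and the methyl member, 2.34 Å, about the same.

Next, how far has each new bond come? Bond orders are Wiberg bond orders in the IAO basis, at B3LYP-D3(BJ)/def2-SVP. The transition state is early in all six members. Take the methyl case as a sample. C2-C8 stands at 30% of its change in bond order at the transition state of the methyl member, and C1-C3 stands at 41% of its change in bond order. On average the two forming bonds stand at 35% of their change in bond order. Now give the cyano case the same look. C2-C8 stands at 36% of its change in bond order at the transition state of the cyano member, and C1-C3 stands at 37% of its change in bond order. At the transition state of the cyano member, C1-C3 and C2-C8 are about equally far along.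

How evenly do the two new bonds change in each member? For the groups joined through carbon, the calculation finds a synchronicity of 0.85 at the transition state of the methyl member, a synchronicity of 0.99 at the transition state of the cyano member and a synchronicity of 0.89 at the transition state of the trifluoromethyl member. For the groups joined through a halogen atom, it arrives at a synchronicity of 0.91 at the transition state of the bromo member, a synchronicity of 0.86 at the transition state of the fluoro member and a synchronicity of 0.91 at the transition state of the chloro member.

Finally, consider the step as a whole for the two sample cases. The methyl case comes to a reaction energy for the methyl member of -47.1 kcal/mol in electronic energy between the separate, relaxed molecules of the two sides at ωB97M-V/def2-TZVP//B3LYP-D3(BJ)/def2-SVP in the gas phase. Beside it stands a reaction energy for the cyano member of -43.2 kcal/mol in electronic energy between the separate, relaxed molecules of the two sides at ωB97M-V/def2-TZVP//B3LYP-D3(BJ)/def2-SVP in the gas phase.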